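`Fc1ccc([C:9]#[N+:2][O-:3])cc1.c1cncc([CH:4]=[CH2:6])c1>>Fc1ccc([C:9]2=[N:2][O:3][CH2:6][C@H:4]2c2cccnc2)cc1`

`C[C:9]#[N+:2][O-:3].c1cncc([CH:4]=[CH2:6])c1>>C[C:9]1=[N:2][O:3][CH2:6][C@H:4]1c1cccnc1`

Each of the two reactions drawn here, read from left to right, is a 1,3-dipolar cycloaddition of a nitrile oxide to an alkene.

The single change between the two structures is the group on C9: the 4-fluorophenyl member carries a benzene ring there, with fluorine para to the bond to C9, and the methyl member carries a methyl group. In each member the nitrile oxide is a three-atom chain of C9, N2 and O3, drawn with a triple bond between C9 and N2, a positive formal charge on N2 and a negative formal charge on O3. The partner is the same molecule in both reactions: a vinylpyridine, whose pyridine ring bears the vinyl unit meta to the ring nitrogen. C4 is the vinyl carbon bonded to that ring and carries one hydrogen; C6 is the methylene end, joined to C4 by a double bond. Two bonds form in each reaction: C9-C4 and O3-C6. C9-N2 drops to a double bond, and C4-C6 drops to a single bond. The changed group thus stands directly on an atom that gains a bond. Each product is a five-membered ring of C9, N2, O3, C6 and C4, a dihydroisoxazole with the double bond between C9 and N2. In that ring C4 is a stereocentre bearing the pyridine ring, and C6 is a methylene carbon bonded to O3.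

All barriers here are electronic energies from one level, B3LYP-D3(BJ)/def2-SVP; both media use one set of geometries, optimised in the gas phase; a barrier means, for both members, the height above the separated molecules; at 1.0 kcal/mol or less a gap counts as too close to call.

The 4-fluorophenyl member's barrier stands at 8.4 kcal/mol and the methyl member's at 9.0 kcal/mol in the gas phase: 0.6 kcal/mol apart, and so too close to call.

In a conductor-like polarizable continuum model of acetonitrile the calculation gives 9.9 kcal/mol for the 4-fluorophenyl member and 11.3 kcal/mol for the methyl member: the two lie 1.4 kcal/mol apart, and the 4-fluorophenyl member has the lower barrier.

The 4-fluorophenyl member's barrier moves by +1.5 kcal/mol from the gas phase to the conductor-like model of acetonitrile, the methyl member's by +2.3 kcal/mol; taken as the methyl member's barrier less the 4-fluorophenyl member's, the gap is +0.6 kcal/mol in the gas phase and +1.4 kcal/mol in the conductor-like model of acetonitrile, a move of 0.8 kcal/mol.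

Among 781 counted pairs that 884 reactions of the class form, the sizes of the moves have these medians: 1.6 kcal/mol for a barrier, 0.3 kcal/mol for a gap; for eight of ten gaps the move is 0.7 kcal/mol or less; where the gap is called in the gas phase, in 445 pairs, the order holds in the conductor-like model of acetonitrile in 388, turns in 1 and is too close to call in 56; the count takes in this pair too.

Where a further pair of the class comes in, the gap in the conductor-like model of acetonitrile is usually found within 0.7 kcal/mol of the gap in the gas phase; against a gap's 0.3 kcal/mol, a barrier's own median move is 1.6 kcal/mol: twice as much or more; what is counted is what the change of medium does to a pair's gap, not the error of the continuum model.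

This pair's gap moves by 0.8 kcal/mol, beyond the allowance of 0.7 kcal/mol; in the gas phase the two are too close to call; in the conductor-like model of acetonitrile the 4-fluorophenyl member has the lower barrier.

How often such an estimate holds was counted on some computed cases of the class; for further cases it may hold less often.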